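Notes to self, the step as drawn: `CC1=C[C@@H:1]([O:3][C:2](C)=[O:8])[C@H:9]([C@H](C)CC[C@@H]2[C@@H](C)[C@@]3(C)CC[C@]2(C)O3)CC1>>C[C:2]([OH:8])=[O:3].CC1=C[CH:1]=[C:9]([C@H](C)CC[C@@H]2[C@@H](C)[C@@]3(C)CC[C@]2(C)O3)CC1`

C1 is a ring carbon that carries the acetate through O3, and its other ring neighbour besides C9 is the hydrogen-bearing carbon of the ring double bond. C9 is next door: it holds H9 and the branched side chain with the oxygen-bridged ring system at its far end. The ring with C1 and C9 has six members, and its double bond carries a methyl group. In the acetate, C2 holds a methyl group, the single-bonded O3 and the double-bonded O8.

As drawn, the step is a loss of acetic acid from an acetate.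

Two bonds break, O3-C1 and C9-H9, and one forms, O8-H9. Note which oxygen gets the hydrogen: the former H9 sits on O8 in the product, and O3 is the carbonyl oxygen there. C2-O8 becomes a single bond, C2-O3 turns into a double bond, and C1-C9 rises to a double bond. The product ring carries two double bonds.

How long are the three drawn bonds at the transition state? For reference, the optimised reactant has O3-C1 at 1.46 Å at the path's start and a C9-H9 distance of 1.09 Å at the reactant end of the path. The saddle point shows 1.51 Å for O8-H9 and 2.29 Å for O3-C1 and 1.21 Å for C9-H9. The acid on the product side has an O8-H9 separation of 0.98 Å at the path's end.

Reminder for later: bond orders are of Wiberg's kind, from GFN2-xTB. How much of each changing bond is left at the saddle point? The calculation yields O3-C1 with a bond order of 0.16 at the transition state, C9-H9 with a bond order of 0.57 and O8-H9 with a bond order of 0.22. The acetate carbon has C2-O8 with a bond order of 1.41 and C2-O3 with a bond order of 1.52, and the ring has C1-C9 with a bond order of 1.28.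

How large is the barrier, and where do the products lie?

The coordinates and energies were taken from OrbMol v2, which is a neural network potential. The potential approximates ωB97M-V in def2-TZVPD. Each electronic energy holds a correction from a small network taught on similar steps at the potential's target DFT level.

For the energies: counting starts at the minimum on the reactant side, in gas-phase free energy (298 K, 1 atm, low modes after Grimme).

This step has an activation barrier of 36.3 kcal/mol. On the other question, the calculation finds a reaction energy of -0.8 kcal/mol between the minima at either end, the products staying together as one complex. The path started from a single initial conformer. Thermal terms come from the uncorrected potential.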